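Two bonds have to be made in `Cl[C:1]([CH:5]=[CH2:4])=[CH2:3].c1coc([C:6](c2ccco2)=[S:2])c1>>Cl[C:1]1=[CH:5][CH2:4][C:6](c2ccco2)(c2ccco2)[S:2][CH2:3]1`: C4-C6 and C3-S2. Nothing has to be broken outright, but the bonds along the chain have to be redrawn.

Take the partners one at a time. In `[CH2:4]=[CH:5][C:1](=[CH2:3])Cl` the chlorine is on C1, with one double bond from C1 to C3 and another from C5 to C4. In `[S:2]=[C:6](c1ccco1)c1ccco1` C6 carries two furan rings and is double-bonded to S2. C4 has to reach C6, and C3 has to reach S2. C1-C3, C4-C5 and C6-S2 each drop to a single bond, while C5-C1 rises to a double bond. The chlorine stays on C1, now at one end of that new double bond. Counting round from C1 through C5, C4, C6, S2 and C3 gives a six-membered ring, with both furan rings on C6.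

The step drawn here, read from left to right, is a hetero-Diels-Alder reaction of a diene with a thiocarbonyl compound.

When I read a barrier in a paper, I look first at the level behind it. Here the saddle point and the minima on both sides were optimised at B3LYP-D3(BJ)/def2-SVP, and every other level is a single point on those structures. Three questions are open. How high is the barrier at that level? How far does the number differ at the other two levels? And what does the reaction energy come to at each of them?

Unless something else is named, barriers are counted from the separated molecules and given in electronic energy, in the gas phase, at B3LYP-D3(BJ)/def2-SVP. Take the basis set first, with the functional kept: going from B3LYP-D3(BJ)/def2-SVP to B3LYP-D3(BJ)/def2-TZVP//B3LYP-D3(BJ)/def2-SVP, in electronic energy in the gas phase, raises the barrier, counted from the separated molecules, by 2.6 kcal/mol. Then the basis set stays and the functional changes: going from B3LYP-D3(BJ)/def2-SVP to ωB97X-D/def2-SVP//B3LYP-D3(BJ)/def2-SVP, in electronic energy in the gas phase, raises the barrier, counted from the separated molecules, by 4.9 kcal/mol.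

Now the barriers themselves. For this one saddle point, the barrier in electronic energy above the separated molecules in the gas phase, always with the saddle point and the minima on both sides as optimised at B3LYP-D3(BJ)/def2-SVP, comes to 7.5 kcal/mol at B3LYP-D3(BJ)/def2-SVP, 10.1 kcal/mol at B3LYP-D3(BJ)/def2-TZVP and 12.4 kcal/mol at ωB97X-D/def2-SVP.

Last comes the ring product, `ClC1=CCC(c2ccco2)(c2ccco2)SC1`, set against the two starting molecules. The geometry's own level comes first, with a -29.4 kcal/mol reaction energy between the separate, relaxed molecules of the two sides, in electronic energy at B3LYP-D3(BJ)/def2-SVP in the gas phase. With the basis set changed, the step shows a -24.3 kcal/mol reaction energy between the separate, relaxed molecules of the two sides, in electronic energy at B3LYP-D3(BJ)/def2-TZVP//B3LYP-D3(BJ)/def2-SVP in the gas phase. With the functional changed, it shows a -38.1 kcal/mol reaction energy between the separate, relaxed molecules of the two sides, in electronic energy at ωB97X-D/def2-SVP//B3LYP-D3(BJ)/def2-SVP in the gas phase. Outside that comparison, ωB97M-V/def2-TZVP, which benchmarks usually find more accurate, gives this step a barrier of 14.1 kcal/mol and a reaction energy of -36.7 kcal/mol on the same geometries.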